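What could the forecaster see? The structures, the bonds that change, the level and the medium. What could it not see? Any number of the calculation. I start where it started, with the drawing.

Here is the reaction as drawn: `O=C(c1[nH]c2c(cc(cc2)O)c1)c1cc[c:1](O[C@@H]2COCC2)[cH:9][cH:6]1.[CH3:4]>>C1=C([CH:6][C@H:9]([C:1](=C1)O[C@@H]1COCC1)[CH3:4])C(=O)c1cc2c([nH]1)ccc(O)c2`.

The step is an attack of a small carbon radical on a carbon of a six-membered aromatic ring.

I read the six-membered ring atom by atom. C9 sits between C1 and C6. C1 bears the ether oxygen. That oxygen links to a saturated five-membered ring. The ketone stands on the ring carbon opposite C1, next to C6. Its other side carries a fused two-ring system with a hydroxyl group. One bond forms: C9-C4, where C4 is the carbon of the methyl radical. C6-C9 and C9-C1 each drop to a single bond in the product as drawn. C6 carries the radical in that drawing.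

Now the forecaster's reasoning. The forecaster pictured the methyl radical adding at C9 and leaving a radical spread over the ring. It reasoned that a new carbon-carbon bond would pay back what the ring gave up. It expected a moderately exothermic step with an early transition state. The forecaster thought the ether oxygen would help slightly. It judged the ketone to have a mild polar effect. It argued that the small radical would feel the neighbouring ether group only slightly. The forecaster expected the electronic barrier to lie close to that of methyl adding to a plain benzene ring. It reasoned that two species becoming one would add an entropy penalty to the free energy. It mistakenly expected zero-point and thermal changes to offset part of that penalty, though in such an addition the zero-point energy rises and adds to the barrier. It then guessed the free energy barrier from these contributions. It expected the early transition state to leave C9-C4 long.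

I turn to the calculation. Barriers start from the separate molecules, as gas-phase free energy (298 K and 1 atm, low modes after Grimme). Geometries and energies were obtained with OrbMol v2, a neural network potential.

The height comes next, and the calculation finds a barrier of 19.3 kcal/mol. The blind forecast of 17.5 kcal/mol for the barrier was 1.8 kcal/mol too low. A single initial conformer lies behind the barrier.

For the step as a whole I write down a -4.3 kcal/mol reaction energy, between the separate, relaxed molecules of the two sides.

Now the geometry, one picture at a time. I take the two ring bonds at the attacked carbon and note C6-C9 at 1.38 Å at the path's start and C9-C1 at 1.39 Å at the reactant end of the path. Then come C6-C9 at 1.41 Å in the transition state and C9-C1 at 1.42 Å at the saddle point. Then come C6-C9 at 1.50 Å at the product end of the path and C9-C1 at 1.50 Å at the product end.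

The new bond remains. I note a C9-C4 distance of 1.54 Å at the product end of the path. The saddle point has C9-C4 of length 2.18 Å at the saddle point. The guess of 2.29 Å for C9-C4 turned out 0.11 Å too long. The potential approximates ωB97M-V in def2-TZVPD. One shift fitted to DFT on related steps raised the energy of the separated reactants by four tenths of a kcal/mol.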